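In `C[N:7]([CH2:8][CH:9]=[CH2:6])[C:1](CC#N)=[CH2:3]` the nitrogen N7 carries three carbon substituents: a methyl group, the allyl chain that starts at C8, and the vinylic carbon C1. C1 in turn bears a cyanomethyl group and is doubly bonded to the terminal methylene C3. The allyl chain runs from C8 through C9 to the terminal methylene C6. Six labelled atoms, C3, C1, N7, C8, C9 and C6, thus lie in an unbroken sequence whose two ends are both methylene carbons. In the product `C/[N:7]=[C:1](/CC#N)[CH2:3][CH2:6][CH:9]=[CH2:8]` these ends are joined. The C3-C6 bond forms and the N7-C8 bond breaks. C1-N7 rises to a double bond, as does C8-C9, while C3-C1 drops to a single bond, and so does C9-C6. The cyano group and the methyl group on nitrogen are drawn unchanged on both sides. At the saddle point the reacting atoms form a ring of six atoms in a chair shape.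

How high does this one saddle point lie, and how does the answer depend on the kind of energy, the level and the medium in which it is quoted? A convention comes first: the level is ωB97M-V/def2-TZVP//B3LYP-D3(BJ)/def2-SVP in the gas phase and the energies are given in electronic energy, unless something else is named; a barrier is counted from the reactant at its lowest located minimum. Under that convention the calculation finds a barrier of 37.8 kcal/mol in electronic energy above the reactant at its lowest located minimum at ωB97M-V/def2-TZVP//B3LYP-D3(BJ)/def2-SVP in the gas phase.

The kind of energy is varied next. Zero-point energy is the vibrational energy that a molecule keeps even in its lowest vibrational state. With this term included, the same saddle point shows a barrier of 36.4 kcal/mol in electronic energy with zero-point energy above the reactant at its lowest located minimum at ωB97M-V/def2-TZVP//B3LYP-D3(BJ)/def2-SVP in the gas phase. The thermal terms then lead to a barrier of 35.9 kcal/mol in enthalpy above the reactant at its lowest located minimum at ωB97M-V/def2-TZVP//B3LYP-D3(BJ)/def2-SVP in the gas phase. The next kind in the sequence yields a barrier of 37.3 kcal/mol in free energy (harmonic, 1 atm) above the reactant at its lowest located minimum at ωB97M-V/def2-TZVP//B3LYP-D3(BJ)/def2-SVP in the gas phase. With the low modes treated differently, the computed value is a barrier of 37.1 kcal/mol in free energy (low modes after Grimme, 1 atm) above the reactant at its lowest located minimum at ωB97M-V/def2-TZVP//B3LYP-D3(BJ)/def2-SVP in the gas phase. With the other standard state, the result is a barrier of 37.1 kcal/mol in free energy (low modes after Grimme, 1 M) above the reactant at its lowest located minimum at ωB97M-V/def2-TZVP//B3LYP-D3(BJ)/def2-SVP in the gas phase.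

What do other levels give for the same geometries? Here, keeping the structures of the saddle point and of the minima on both sides as B3LYP-D3(BJ)/def2-SVP gave them, the barrier in electronic energy above the reactant at its lowest located minimum in the gas phase is 34.1 kcal/mol at B3LYP-D3(BJ)/def2-SVP, 34.1 kcal/mol at B3LYP/6-31G(d), 36.4 kcal/mol at M06-2X/6-311+G(d,p), 34.5 kcal/mol at PBE0-D3(BJ)/def2-TZVP and 37.8 kcal/mol at ωB97M-V/def2-TZVP. Against the level of the geometry itself, going from B3LYP-D3(BJ)/def2-SVP to B3LYP/6-31G(d)//B3LYP-D3(BJ)/def2-SVP, in electronic energy in the gas phase, moves the barrier, counted from the reactant at its lowest located minimum, by 0.1 kcal/mol, which counts as about the same. Likewise, going from B3LYP-D3(BJ)/def2-SVP to PBE0-D3(BJ)/def2-TZVP//B3LYP-D3(BJ)/def2-SVP, in electronic energy in the gas phase, moves the barrier, counted from the reactant at its lowest located minimum, by 0.4 kcal/mol, which counts as about the same. For the third functional, going from B3LYP-D3(BJ)/def2-SVP to M06-2X/6-311+G(d,p)//B3LYP-D3(BJ)/def2-SVP, in electronic energy in the gas phase, raises the barrier, counted from the reactant at its lowest located minimum, by 2.3 kcal/mol.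

The medium remains. For the first continuum model, going from the gas phase to a conductor-like polarizable continuum model of toluene at B3LYP-D3(BJ)/def2-SVP, in electronic energy, moves the barrier, counted from the reactant at its lowest located minimum, by 0.1 kcal/mol, which counts as about the same, and going from the gas phase to the SMD (solvation model based on density) continuum model of toluene at B3LYP-D3(BJ)/def2-SVP, in electronic energy, moves the barrier, counted from the reactant at its lowest located minimum, by 0.2 kcal/mol, which counts as about the same. As for acetonitrile, going from the gas phase to a conductor-like polarizable continuum model of acetonitrile at B3LYP-D3(BJ)/def2-SVP, in electronic energy, moves the barrier, counted from the reactant at its lowest located minimum, by 0.2 kcal/mol, which counts as about the same, and going from the gas phase to the SMD (solvation model based on density) continuum model of acetonitrile at B3LYP-D3(BJ)/def2-SVP, in electronic energy, moves the barrier, counted from the reactant at its lowest located minimum, by 0.3 kcal/mol, which counts as about the same.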